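`C1CC1[C:6](/[CH:7]=[CH:3]\[CH:1]=[CH2:9])=[CH2:5]`

Which bonds change in this step, and what barrier does it have? A cyclopropyl group sits on C6, the carbon next to the methylene end C5, in the reaction `C1CC1[C:6](/[CH:7]=[CH:3]\[CH:1]=[CH2:9])=[CH2:5]>>C1CC1[C:6]1=[CH:7][CH:3]=[CH:1][CH2:9][CH2:5]1`. The step drawn here, read from left to right, is a 6 pi electrocyclic ring closure. The reactant `[CH2:9]=[CH:1]/[CH:3]=[CH:7]\[C:6](=[CH2:5])C1CC1` is an open chain of six carbons, in the sequence C5, C6, C7, C3, C1, C9, and three double bonds are drawn in it: C6-C5, C3-C7 and C9-C1. Single bonds link these three: C7-C6 and C1-C3. The central double bond C3-C7 is drawn cis, with C6 and C1 on the same side of it. The two ends of the chain, C5 and C9, are methylene carbons, each bearing two hydrogens. C1, C3 and C7 each bear one hydrogen. C6 bears none: its three neighbours are C5, C7 and the cyclopropyl group. None of the bonds of the cyclopropyl group changes between the two structures. One bond forms, C9-C5, between the two ends of the chain. C9-C1 drops to a single bond, C3-C7 drops to a single bond, and C6-C5 drops to a single bond. C1-C3 rises to a double bond, and C7-C6 rises to a double bond. The product `[CH:3]1=[CH:1][CH2:9][CH2:5][C:6](C2CC2)=[CH:7]1` is a six-membered carbon ring, new in this step, in which C5 and C9 stand as adjacent methylene carbons and C6 bears the cyclopropyl group on its double bond to C7. Geometries from B3LYP-D3(BJ)/def2-SVP; on them electronic energies in the gas phase, barriers from the reactant at its lowest located minimum. Between B3LYP-D3(BJ)/def2-SVP and B3LYP-D3(BJ)/def2-TZVP this step's barrier moves by +0.9 kcal/mol: from 25.9 kcal/mol to 26.8 kcal/mol. Among the 171 steps of its class computed alike the median move is +0.6 kcal/mol; between +0.1 kcal/mol and +1.0 kcal/mol lie eight of ten: this step lies inside that span. Add the class's median to a barrier at B3LYP-D3(BJ)/def2-SVP: in eight of ten or more of these steps the sum lay within 0.5 kcal/mol of the barrier at B3LYP-D3(BJ)/def2-TZVP; on a next step of the class allow for as much. This step's own sum, 26.5 kcal/mol, misses its barrier at B3LYP-D3(BJ)/def2-TZVP by 0.3 kcal/mol: within the allowance.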